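Question: what barrier does the step `CC(=O)c1ccc(-[c:7]2[n:9][n:6](C3CC3)[c:8](=O)[o:3]2)cc1>>CC(=O)c1ccc([C:7]#[N+:9][N-:6]C2CC2)cc1.O=[C:8]=[O:3]` have, and what does its transition state look like?

The forecaster pictured the five-membered ring splitting in one motion into two fragments. As drawn, from left to right, this step is a loss of carbon dioxide from a 1,3,4-oxadiazol-2(3H)-one to a nitrile imine. The ring runs C7, N9, N6, C8, O3 and back to C7. C7 carries the acetylphenyl ring and N6 carries the cyclopropyl group, while C8 holds a carbonyl oxygen besides O3. C7-O3 and N6-C8 break, and C8 leaves with both its oxygens as carbon dioxide.

The forecaster reasoned that the acetylphenyl ring on C7 would delocalize the dipole of the product and lower the barrier somewhat. Although electron donation destabilizes an adjacent negative charge, the forecaster mistakenly thought that the cyclopropyl group on N6 would stabilize the negative end of that dipole as a modest donor. Even so, the product dipole should be a high-energy species, and the loss of carbon dioxide from this ring should be strongly uphill in enthalpy. The forecaster argued that the entropy of splitting into two molecules would repay part of that cost. It reasoned that a fragmentation of this kind would need sustained heating, and it concluded with a single figure for the free-energy barrier.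

The forecaster reasoned that C7-O3 would be the weaker bond. Its cleavage should build the carbon-nitrogen triple bond, so it should run ahead. N6-C8 should keep its amide-like character and lag. The forecaster expected C7-O3 to be stretched further than N6-C8 at the saddle point. The forecaster reasoned that the step would be uphill, yet that the dipole would be largely formed while both bonds were still partway broken. The forecaster concluded that the transition state would be central.

Now the calculated structures. The optimised saddle point has a single imaginary frequency of 236i cm-1, and C7-O3 makes up 68% of the stretching of the two breaking bonds in the imaginary mode. Take the bond to O3 now: the calculation locates C7-O3 at 1.36 Å at the reactant end of the path and C7-O3 at 2.45 Å at the transition state. The forecast of 2.05 Å for C7-O3 is 0.40 Å shorter than the calculated value. At the nitrogen end of the ring, the optimised structures have N6-C8 at 1.38 Å at the reactant end of the path and N6-C8 at 1.68 Å at the transition state. For this distance, the forecast of 1.85 Å for N6-C8 is 0.17 Å longer than the calculated value.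

How far have the bonds come at the saddle point? The charges are IAO charges and the bond orders are of Wiberg's kind, in the IAO basis, at B3LYP-D3(BJ)/def2-SVP. In these terms, the bond order of C7-O3 at the transition state, 0.12, is smaller than that of N6-C8, 0.59. The ring also carries a bond order of 2.17 for C7-N9 at the transition state, a bond order of 1.59 for C8-O3 and a bond order of 1.29 for N9-N6. C7-O3 stands at 89% of its change in bond order, and N6-C8 stands at 49% of its change in bond order. On average the two breaking bonds stand at 69% of their change in bond order, with a synchronicity of 0.71 at the transition state. As to the look of the saddle point, the blind forecast that the transition state would be central does not hold: the saddle point is late.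

What remains is the energy. The level is ωB97M-V/def2-TZVP//B3LYP-D3(BJ)/def2-SVP in the gas phase, the energies are given in free energy (harmonic, 1 atm) and a barrier is counted from the minimum at the reactant end of the path, unless something else is named. The step comes with a 40.1 kcal/mol reaction energy between the minima at the two ends of the path, in free energy (harmonic, 1 atm) at ωB97M-V/def2-TZVP//B3LYP-D3(BJ)/def2-SVP in the gas phase. The height of the climb is the closing question. The barrier in free energy (harmonic, 1 atm) above the minimum at the reactant end of the path in the gas phase, always with the saddle point and the minima on both sides as optimised at B3LYP-D3(BJ)/def2-SVP, comes to 49.6 kcal/mol at B3LYP-D3(BJ)/def2-SVP, 50.4 kcal/mol at B3LYP/6-31G(d), 46.8 kcal/mol at B3LYP-D3(BJ)/def2-TZVP, 53.8 kcal/mol at ωB97X-D/6-311+G(d,p) and 56.5 kcal/mol at ωB97M-V/def2-TZVP. The blind forecast of 33.0 kcal/mol for the barrier in free energy (harmonic, 1 atm) above the minimum at the reactant end of the path at ωB97M-V/def2-TZVP//B3LYP-D3(BJ)/def2-SVP in the gas phase lies 23.5 kcal/mol under the calculated value.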